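We put the step on the board, `CC/[CH:3]=[N+:7](/C)[O-:5].FC(F)C[C:6]#[CH:2]>>CC[C@H:3]1[N:7](C)[O:5][C:6](CC(F)F)=[CH:2]1`, and begin with the bonds. C3-C2 forms and O5-C6 forms. C3-N7 drops to a single bond, and C2-C6, a triple bond in the alkyne, stands as a double bond in the product. In the product, C3, N7, O5, C6 and C2 make up a ring of five atoms.

The step drawn here, read from left to right, is a 1,3-dipolar cycloaddition of a nitrone to an alkyne.

What do we mean when we speak of the barrier of this step? Which kind of energy do we quote, and from where do we count it? How far apart do those choices lie?

We fix a convention on the board first: what follows is electronic energy at ωB97M-V/def2-TZVP on geometries from B3LYP-D3(BJ)/def2-SVP in the gas phase, with each barrier counted from the separated molecules, wherever nothing else is named. On that footing the saddle point carries a barrier that comes to 11.2 kcal/mol above the separated molecules, in electronic energy at ωB97M-V/def2-TZVP//B3LYP-D3(BJ)/def2-SVP in the gas phase.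

Now we walk from the bare electronic energy through the other kinds, keeping the separated molecules as our zero. Zero-point energy comes next, and with it the step has a barrier that comes to 12.3 kcal/mol above the separated molecules, in electronic energy with zero-point energy at ωB97M-V/def2-TZVP//B3LYP-D3(BJ)/def2-SVP in the gas phase. The enthalpy of activation is the difference in enthalpy between the transition state and the starting point of the count, which is the heat taken up in reaching the saddle point at constant pressure. In enthalpy we write down a barrier that comes to 11.8 kcal/mol above the separated molecules, in enthalpy at ωB97M-V/def2-TZVP//B3LYP-D3(BJ)/def2-SVP in the gas phase. Going from electronic energy to enthalpy at B3LYP-D3(BJ)/def2-SVP in the gas phase moves the barrier, counted from the separated molecules, by 0.6 kcal/mol: the two values count as about the same.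

Free energy is the next column on the board, and the harmonic treatment gives a barrier that comes to 25.1 kcal/mol above the separated molecules, in free energy (harmonic, 1 atm) at ωB97M-V/def2-TZVP//B3LYP-D3(BJ)/def2-SVP in the gas phase. Going from electronic energy to free energy (harmonic, 1 atm) at B3LYP-D3(BJ)/def2-SVP in the gas phase raises the barrier, counted from the separated molecules, by 13.9 kcal/mol. Then we change the treatment of the low modes, and the board carries a barrier that comes to 25.9 kcal/mol above the separated molecules, in free energy (low modes after Grimme, 1 atm) at ωB97M-V/def2-TZVP//B3LYP-D3(BJ)/def2-SVP in the gas phase.

The standard state comes last. The harmonic treatment now gives a barrier that comes to 23.2 kcal/mol above the separated molecules, in free energy (harmonic, 1 M) at ωB97M-V/def2-TZVP//B3LYP-D3(BJ)/def2-SVP in the gas phase. With the low modes treated after Grimme we note a barrier that comes to 24.0 kcal/mol above the separated molecules, in free energy (low modes after Grimme, 1 M) at ωB97M-V/def2-TZVP//B3LYP-D3(BJ)/def2-SVP in the gas phase.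

Each of those barriers starts from the separated molecules. What happens when we start from the complex that the two partners form? Electronic energy counted from there gives a barrier that comes to 18.7 kcal/mol above the complex of the two partners, in electronic energy at ωB97M-V/def2-TZVP//B3LYP-D3(BJ)/def2-SVP in the gas phase. For the free energy with the Grimme treatment, the same starting point yields a barrier that comes to 20.3 kcal/mol above the complex of the two partners, in free energy (low modes after Grimme, 1 atm) at ωB97M-V/def2-TZVP//B3LYP-D3(BJ)/def2-SVP in the gas phase.

How far apart do the two zeros lie? Counted from the complex of the two partners the barrier in electronic energy at B3LYP-D3(BJ)/def2-SVP in the gas phase is 10.2 kcal/mol higher than counted from the separated molecules. One caution: in a basis of this size each partner borrows the other's basis functions once the two are close, which lowers the complex and the transition state by a few kcal/mol against the separated molecules (basis-set superposition).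

Where does the step lead from here? The step has a reaction energy that comes to -44.3 kcal/mol between the minima at the two ends of the path, in electronic energy at ωB97M-V/def2-TZVP//B3LYP-D3(BJ)/def2-SVP in the gas phase. The path shows a reaction energy that comes to -41.0 kcal/mol between the minima at the two ends of the path, in electronic energy at B3LYP-D3(BJ)/def2-SVP in the gas phase.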